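`C/[N:1]=[NH+:8]\[CH-:6]C.[H][H]`

Five atoms make up the ring in which the bonds change at the saddle point: N1, N8 and C6 of one molecule, Ha and Hb of the other. What has to be known about them, and what can be read from the drawings alone?

The three-atom partner is `C/[N:1]=[NH+:8]\[CH-:6]C`. As drawn, N8 bears a positive formal charge and C6 a negative one, and each end, N1 and C6, bears a methyl group. The other partner is `[H][H]`. The product is `C[NH:1][NH:8][CH2:6]C`, an open chain. Reading from one side to the other, Ha-Hb breaks, N1-Ha forms and C6-Hb forms. The double bond drawn for N8-N1 drops to a single bond, and the formal charges on N8 and C6 are gone in the product. All of this happens in the same step, written whole as `C/[N:1]=[NH+:8]\[CH-:6]C.[H][H]>>C[NH:1][NH:8][CH2:6]C`.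

The drawings are silent on the height of the barrier, and a height means nothing until its conventions are fixed. Here the level is B3LYP-D3(BJ)/def2-SVP in the gas phase and the energies are given in electronic energy, unless something else is named; a barrier is counted from the separated molecules. All structures, saddle point and minima, were optimised at that level, and the other levels are single points on those structures.

How high is the climb at the level of the geometries? The search for the saddle point ends with a 20.2 kcal/mol barrier in electronic energy above the separated molecules at B3LYP-D3(BJ)/def2-SVP in the gas phase.

A sceptic then asks how firmly that value is tied to its level. What happens when the same name is kept but the dispersion term is left out? In that case going from B3LYP-D3(BJ)/def2-SVP to B3LYP/def2-SVP//B3LYP-D3(BJ)/def2-SVP, in electronic energy in the gas phase, raises the barrier, counted from the separated molecules, by 3.1 kcal/mol, and the outcome is a 23.3 kcal/mol barrier in electronic energy above the separated molecules at B3LYP/def2-SVP//B3LYP-D3(BJ)/def2-SVP in the gas phase.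

What of the next level by name, with its other basis set? The single points yield a 24.8 kcal/mol barrier in electronic energy above the separated molecules at M06-2X/def2-TZVP//B3LYP-D3(BJ)/def2-SVP in the gas phase, and going from B3LYP-D3(BJ)/def2-SVP to M06-2X/def2-TZVP//B3LYP-D3(BJ)/def2-SVP, in electronic energy in the gas phase, raises the barrier, counted from the separated molecules, by 4.6 kcal/mol.

One level remains to be asked about. It returns a 22.0 kcal/mol barrier in electronic energy above the separated molecules at ωB97M-V/def2-TZVP//B3LYP-D3(BJ)/def2-SVP in the gas phase, and going from B3LYP-D3(BJ)/def2-SVP to ωB97M-V/def2-TZVP//B3LYP-D3(BJ)/def2-SVP, in electronic energy in the gas phase, raises the barrier, counted from the separated molecules, by 1.8 kcal/mol.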